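`Fc1ccc([C:1]#[N+:8][O-:7])cc1.C[C:3]#[C:4]C`

At the transition state the reacting atoms form a ring of five atoms: C1, N8 and O7 from one molecule, C3 and C4 from the other. The reaction as drawn is `Fc1ccc([C:1]#[N+:8][O-:7])cc1.C[C:3]#[C:4]C>>C[c:3]1[c:1](-c2ccc(F)cc2)[n:8][o:7][c:4]1C`. The step drawn here, read from left to right, is a 1,3-dipolar cycloaddition of a nitrile oxide to an alkyne.

Read the left side atom by atom. In `[O-:7][N+:8]#[C:1]c1ccc(F)cc1`, C1 carries the fluorophenyl group and a triple bond to N8. N8 carries a formal positive charge and a single bond to O7, which carries a formal negative charge. In `C[C:3]#[C:4]C`, C3 and C4 are joined by a triple bond, and each bears one methyl group.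

Now the right side. The product `C[c:4]1[o:7][n:8][c:1](-c2ccc(F)cc2)[c:3]1C` is drawn with a ring of five atoms, and the fluorophenyl group and both methyl groups stay on it as substituents. Going round from C1, the ring atoms run C3, C4, O7, N8. Two bonds form: C1-C3 and O7-C4. C1-N8 and C3-C4, triple bonds on the left, are ring bonds on the right. N8-O7 is drawn as a single link on both sides, and the formal charges on N8 and O7 are gone from the drawing on the right.

What a synthetic chemist wants from a calculation like this is plain enough: the distances across the two gaps and the height of the climb. Some ground rules for the numbers: here the level is B3LYP-D3(BJ)/def2-SVP in the gas phase, energies are told in electronic energy and a barrier is measured from the complex of the two partners, save where something else is named. Along with that, bond orders are Wiberg bond orders in the IAO basis and charges are IAO charges.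

What do C1-C3 and O7-C4 look like near the start of the stretch where they form? 2% into the stretch of the path in which the bonds change, the electronic energy at B3LYP-D3(BJ)/def2-SVP in the gas phase stands at 15.1 kcal/mol above the complex of the two partners; C1-C3 is 2.52 Å long (bond order 0.07), O7-C4 is 2.52 Å long (0.06).

How high is the climb? The calculation comes to a barrier that comes to 20.1 kcal/mol in electronic energy above the complex of the two partners at B3LYP-D3(BJ)/def2-SVP in the gas phase. Beside it stands a barrier that comes to 22.0 kcal/mol in electronic energy above the complex of the two partners at ωB97M-V/def2-TZVP//B3LYP-D3(BJ)/def2-SVP in the gas phase.

And where on the path does the transition state lie? The transition state lies at 24% of the stretch of the path in which the bonds change.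

How far have the bond changes come at that point? Judged by how far the bond changes have come at the transition state, 19% on average (under 40% early, over 60% late), the transition state is early; the per cent of the stretch says where it lies on the way, which is another measure. The path has a single stage.

How do C1-C3 and O7-C4 stand near the close of the stretch? 98% into the stretch of the path in which the bonds change, the electronic energy at B3LYP-D3(BJ)/def2-SVP in the gas phase stands at 56.1 kcal/mol below the complex of the two partners; C1-C3 is 1.49 Å long (bond order 1.15), O7-C4 is 1.47 Å long (1.03).

The path goes on beyond the point at 98% of that stretch: the energy there is still 15.3 kcal/mol above the minimum at the product end of the path. The whole step carries a -71.4 kcal/mol reaction energy in electronic energy between the minima at the two ends of the path at B3LYP-D3(BJ)/def2-SVP in the gas phase.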